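Problem: take the step `C=C[C:6](=[CH2:1])[CH2:3][CH2:5][NH2:4]>>C=C[C:6]([CH3:1])=[CH2:3].[NH:4]=[CH2:5]`, in which one molecule gives two. How high is the barrier, and what are the lengths of the three forming and breaking bonds at the transition state? The RGD1 data set reports no path followed from this saddle point at a DFT level; it assigned the saddle point to this reaction with a trained classifier. The saddle point and the energies are the set's: electronic energies at B3LYP-D3/TZVP in the gas phase, each side as the set optimised it, each molecule on its own. Ours, at B3LYP-D3(BJ)/def2-SVP on the set's geometries, are the bond orders (Wiberg, IAO basis) and the IAO charges.

I read the reactant. N4 carries H4. N4 is bonded to C5, C5 to C3, C3 to C6, and C6 has a double bond to C1. In the products the former H4 sits on C1, and C5 is bonded to N4 alone among the heavy atoms.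

I list the changes. C1-H4 forms. N4-H4 breaks. C3-C5 breaks. C5-N4 rises to a double bond, C3-C6 rises to a double bond, and C6-C1 drops to a single bond.

What kind of transition state is this? I count the reacting atoms: C1, H4, N4, C5, C3, C6. They form a ring of six atoms.

Where does H4 sit between N4 and C1, and how long is the breaking carbon-carbon bond? The optimised saddle point has C1-H4 at 1.36 Å and N4-H4 at 1.34 Å and C3-C5 at 2.12 Å at the transition state.

How far have the bonds changed? In bond orders, the three forming and breaking bonds have made 52% of their change in bond order on average, with a synchronicity of 0.97 at the transition state.

How high is the climb? The calculation gives a barrier of 44.1 kcal/mol above the reactant.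

What is the balance between the two sides? The computed result is a reaction energy that comes to 17.3 kcal/mol.

And the way back? The computed energies leave a 26.8 kcal/mol reverse barrier above the separate products.

The answer: a barrier of 44.1 kcal/mol above the reactant at B3LYP-D3/TZVP; C1-H4 at 1.36 Å and N4-H4 at 1.34 Å and C3-C5 at 2.12 Å at the transition state.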